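Read as drawn, the reaction `N#Cc1cccc([C@@H]2C[C@@H:9]3[C:8](=O)[O:7][C@H:2]2[CH:4]=[CH:1]3)c1>>O=[C:8]=[O:7].N#Cc1cccc([C@@H]2C[CH:9]=[CH:1][CH:4]=[CH:2]2)c1` starts from a bridged bicyclic lactone. C8 is the carbonyl carbon; it bears the carbonyl oxygen and is bonded to the ring oxygen O7 and to the bridgehead C9. O7 links C8 to the second bridgehead, C2. A further bridge joins C9 and C2 through C1 and C4, which are drawn with a double bond between them. C2 has as its neighbour the ring carbon that bears the benzene ring with the cyano group, and C9 has a methylene group beside it. Two bonds break, C9-C8 and C2-O7, so C8 and O7 leave as carbon dioxide. C1-C4 drops to a single bond. C9-C1 rises to a double bond, C4-C2 rises to a double bond and O7-C8 rises to a double bond. The carbocycle left behind, `N#Cc1cccc([C@H]2C=CC=CC2)c1`, is a six-membered ring with two conjugated double bonds.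

As drawn, from left to right, this step is a retro-Diels-Alder loss of carbon dioxide from the bicyclic adduct of a 2-pyrone and an alkene.

From these structures, six electrons would move in one cyclic array, so the forecaster expected a single transition state and no intermediate. The forecaster judged the two breaking bonds to be unequal. It reasoned that the polar bond C2-O7 would be assisted by the carbonyl, and that C9-C8 would be the stiffer bond. It expected C2-O7 to change before C9-C8 along the path. The forecaster reasoned that a moderately exothermic fragmentation should put the transition state near the middle of the path. The forecaster judged the barrier from the rigid lactone and from a product ring that would gain only a diene.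

Now the path, from the reactant end. Energies are given in electronic energy at B3LYP-D3(BJ)/def2-SVP in the gas phase, unless something else is named, and a barrier is counted from the minimum at the reactant end of the path, and the bond orders are of Wiberg's kind, in the IAO basis. The blind forecast that the path would run in one stage holds: the path has a single stage. The two bonds to read are C9-C8 and C2-O7, and at 49% of the stretch of the path in which the bonds change the electronic energy at B3LYP-D3(BJ)/def2-SVP in the gas phase is 32.6 kcal/mol above the minimum at the reactant end of the path, with C9-C8 at 1.72 Å (bond order 0.66), C2-O7 at 2.19 Å (0.31).

Where does the transition state lie? The transition state lies at 53% of the stretch of the path in which the bonds change. How high does it stand? The calculation gives a 40.6 kcal/mol barrier in electronic energy above the minimum at the reactant end of the path at ωB97M-V/def2-TZVP//B3LYP-D3(BJ)/def2-SVP in the gas phase. The path's own barrier comes to a 32.9 kcal/mol barrier in electronic energy above the minimum at the reactant end of the path at B3LYP-D3(BJ)/def2-SVP in the gas phase. The blind forecast of 32.0 kcal/mol for the barrier in electronic energy above the minimum at the reactant end of the path at B3LYP-D3(BJ)/def2-SVP in the gas phase came out 0.9 kcal/mol too low, which counts as a hit. Concerning position, the blind forecast that the transition state would be central holds: judged by how far the bond changes have come at the transition state, 54% on average (under 40% early, over 60% late), the transition state is central; the per cent of the stretch says where it lies on the way, which is another measure.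

Do C2-O7 and C9-C8 change together or one after the other? The blind forecast that C2-O7 would change before C9-C8 along the path holds: along the path C2-O7 changes before C9-C8. C2-O7 reaches half of its change at 39% of the stretch of the path in which the bonds change, and C9-C8 reaches half of its change at 61% of that stretch.

Then attention returns to C9-C8 and C2-O7, and at 77% of the stretch of the path in which the bonds change the electronic energy at B3LYP-D3(BJ)/def2-SVP in the gas phase is 24.6 kcal/mol above the minimum at the reactant end of the path, with C9-C8 at 2.08 Å (bond order 0.25), C2-O7 at 2.40 Å (0.07). The point at 77% of that stretch is not the path's end: its energy stands 33.7 kcal/mol above the minimum at the product end of the path. The step has a -9.1 kcal/mol reaction energy in electronic energy between the minima at the two ends of the path at B3LYP-D3(BJ)/def2-SVP in the gas phase.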